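Question: given `[CH:6]#[N+:9][CH2-:4].CO/[CH:7]=[CH:3]/[N+](=O)[O-]>>CO[C@H:7]1[CH2:4][N:9]=[CH:6][C@@H:3]1[N+](=O)[O-]`, which atoms do the new bonds C6-C3 and C4-C7 join, and what becomes of C3-C7?

As drawn, from left to right, this step is a 1,3-dipolar cycloaddition of a nitrile ylide to an alkene.

Two bonds have to be made, C6-C3 and C4-C7, and C3-C7 drops to a single bond; as drawn, no bond breaks. One molecule, `[CH:6]#[N+:9][CH2-:4]`, is the nitrile ylide, a chain of carbon, nitrogen and carbon. Its end atom C6 bears one hydrogen and is joined by a triple bond to the nitrogen N9, which carries a formal positive charge. N9 is joined in turn to the methylene end C4, which bears two hydrogens and a formal negative charge. The other molecule, `CO/[CH:7]=[CH:3]/[N+](=O)[O-]`, is an alkene whose two carbons each bear one hydrogen. C7 carries the methoxy group through its oxygen, and C3 carries the nitro group through its nitrogen. The double bond C3-C7 is drawn as the E isomer.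

The labels pair the ends of the ylide with the carbons of the alkene. C6 is bonded to C3, the carbon with the nitro group, and C4 is bonded to C7, the carbon with the methoxy group. The methoxy group and the nitro group stay on their carbons, and neither has a bond on the list of changes.

The product, `CO[C@H:7]1[CH2:4][N:9]=[CH:6][C@@H:3]1[N+](=O)[O-]`, has a new ring of five atoms, four carbons and one nitrogen: three ring atoms come from the ylide and two from the alkene. C3 and C7 are now stereocentres, each still with its hydrogen and its group. C4 is a ring methylene with no formal charge, and C6 keeps its hydrogen and has a double bond to N9, which carries no formal charge.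

In this class two molecules meet at the saddle point; level, geometries and harmonic frequencies: B3LYP-D3(BJ)/def2-SVP; ideal gases, 298.15 K, 1 atm each; barriers count from the separated molecules.

The Gibbs free energy of activation is the electronic barrier plus the changes in zero-point energy and thermal enthalpy, plus the entropy term, which is minus the temperature times the change in entropy.

4.5 kcal/mol in electronic energy, 17.7 kcal/mol in free energy: a correction of +13.2 kcal/mol.

The entropy term alone comes to +12.6 kcal/mol: at the saddle point two molecules move as one unit, and free motion has turned into vibration.

104 reactions of the class are counted: their median correction is +13.2 kcal/mol, and four of five run from +12.6 kcal/mol to +13.8 kcal/mol; here it lies inside that range.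

A margin of 0.6 kcal/mol around the electronic barrier plus 13.2 kcal/mol took in at least four in five of these reactions: keep it for a further reaction.

4.5 kcal/mol plus 13.2 kcal/mol makes 17.7 kcal/mol; computed: 17.7 kcal/mol; the gap, 0.0 kcal/mol, lies inside the margin.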